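`c1cc(ccc1)CC[CH2:5][C@H:8]1[CH2:1][CH2:6][CH2:2][C@H:9]([NH:7]1)[CH2:3]CCc1ccccc1`

How high is the barrier that this substituted piperidine must cross on leaving its chair? The drawing gives a ring of five carbons and N7, with a phenylpropyl chain on each ring carbon beside the nitrogen: `c1cc(ccc1)CC[CH2:5][C@H:8]1[CH2:1][CH2:6][CH2:2][C@H:9]([NH:7]1)[CH2:3]CCc1ccccc1` The moving part is the ring C9-C2-C6-C1-C8-N7, closed by the bond from N7 to C9; the chains enter through C3 on C9 and C5 on C8, and H7 sits on N7. No bond forms or breaks: this is a piperidine ring leaving its chair. The chair is the one in which C3 on C9 is equatorial, C5 on C8 is equatorial and H7 on N7 is axial. From the chair the ring goes over to a twist-boat. The source of the energies and coordinates is OrbMol v2 (a neural network potential).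

The forecaster took the ordinary chair-to-twist-boat path of a cyclohexane-like ring as the baseline, with a crest like a half-chair where several ring torsions came near eclipsing. N7 was judged to ease the torsional cost a little, as it carried only the small H7 and a lone pair, and the crest was thought to drop slightly if the flexing passed near that atom. The chains through C3 and C5 were seen sitting comfortably equatorial and cis, flanking N7, and in the twist-boat a chain was expected to stay roughly pseudo-equatorial while its partner was pushed towards an isoclinal position, at the price of some gauche strain. H7 began axial, which the forecaster took as a mild penalty on the start that offset part of the cost. The chains were remote and floppy, and they were expected to follow along, with little change in any contact between the phenyl rings. The forecast settled on a barrier near the parent value, raised slightly by the substituents, and a twist-boat at the upper end of the parent range.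

Gas-phase electronic energy is meant, counted from the starting minimum. The computation yields a climb of 10.1 kcal/mol to the saddle point. The path started from a single starting conformer. For the barrier the forecast came to 10.8 kcal/mol, 0.7 kcal/mol too high. The step ends 5.0 kcal/mol above its start. The guess for end minus start, 6.2 kcal/mol, lay 1.2 kcal/mol too high. The potential approximates ωB97M-V in def2-TZVPD. The profile also carries a return barrier of 5.1 kcal/mol. The total pucker of the ring reads 0.56 Å in the transition structure, against 0.55 Å in the chair and 0.76 Å in the twist-boat. The total of the bond angles around N7 goes from about 330° in the chair to 328° in the transition state and to about 330° in the twist-boat. This is the first leg of a ring inversion; the way on to the other chair was not computed.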